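What exactly is "the barrier" of this step, and how high is it?

Look at the groups on the reacting atoms in `CC(=O)[N-:4]/[N+:2](C)=[N:6]/C(F)F.CO[C:1]#[CH:5]>>CO[C:1]1=[CH:5][N:4](C(C)=O)[N:2](C)[N:6]1C(F)F`. N4 carries an acetyl group and the formal negative charge, N2 carries a methyl group and the formal positive charge, and N6 carries a difluoromethyl group. On the alkyne, C1 bears the methoxy group and C5 bears a hydrogen. As drawn, from left to right, this step is a 1,3-dipolar cycloaddition of an azimine to an alkyne. Two bonds form, N6-C1 and N4-C5, and a ring of five atoms closes.

Before any calculation, what could the structures alone suggest? The forecaster thought the acetyl group would spread out the negative charge on N4. The forecaster reasoned that the methoxy group would help and that the difluoromethyl group would cost some reactivity. The forecaster argued that the positive central nitrogen would destabilise the open form, so a dipole of this kind should be quite reactive. From these points the forecaster inferred one figure for the barrier. For the whole step, the forecaster reasoned that swapping a triple bond and a charged dipole for two new sigma bonds and a neutral ring should run downhill. It expected lone-pair repulsion among three adjacent nitrogens and the lost delocalisation of the charge to offset part of that gain. Balancing the two, the forecaster concluded on one figure for the reaction energy.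

Now for the energies: the level is ωB97M-V/def2-TZVP//B3LYP-D3(BJ)/def2-SVP in the gas phase and the energies are given in electronic energy, unless something else is named; a barrier is counted from the separated molecules. For the climb to the saddle point, the calculation finds a 12.2 kcal/mol barrier in electronic energy above the separated molecules at ωB97M-V/def2-TZVP//B3LYP-D3(BJ)/def2-SVP in the gas phase. The blind forecast of 13.0 kcal/mol for the barrier in electronic energy above the separated molecules at ωB97M-V/def2-TZVP//B3LYP-D3(BJ)/def2-SVP in the gas phase was 0.8 kcal/mol too high, which counts as a hit.

The two partners can also meet in a complex, and that gives a second starting point. The same saddle point also carries a 17.2 kcal/mol barrier in electronic energy above the complex of the two partners at ωB97M-V/def2-TZVP//B3LYP-D3(BJ)/def2-SVP in the gas phase. How far apart do the two zeros lie? Counted from the complex of the two partners the barrier in electronic energy at B3LYP-D3(BJ)/def2-SVP in the gas phase is 8.1 kcal/mol higher than counted from the separated molecules. One caution: in a basis of this size each partner borrows the other's basis functions once the two are close, which lowers the complex and the transition state by a few kcal/mol against the separated molecules (basis-set superposition).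

Now the method itself. Keeping the structures of the saddle point and of the minima on both sides as B3LYP-D3(BJ)/def2-SVP gave them, the barrier in electronic energy above the separated molecules in the gas phase is 6.4 kcal/mol at B3LYP-D3(BJ)/def2-SVP, 5.5 kcal/mol at B3LYP-D3(BJ)/6-31G(d), 10.2 kcal/mol at PBE0-D3(BJ)/def2-TZVP, 14.9 kcal/mol at ωB97X-D/def2-TZVP and 12.2 kcal/mol at ωB97M-V/def2-TZVP. Each method can also be set against the one that produced the geometries. In electronic energy in the gas phase, the change from B3LYP-D3(BJ)/def2-SVP to B3LYP-D3(BJ)/6-31G(d)//B3LYP-D3(BJ)/def2-SVP moves the barrier, counted from the separated molecules, by 0.9 kcal/mol, which counts as about the same. Next, in electronic energy in the gas phase, the change from B3LYP-D3(BJ)/def2-SVP to PBE0-D3(BJ)/def2-TZVP//B3LYP-D3(BJ)/def2-SVP raises the barrier, counted from the separated molecules, by 3.8 kcal/mol. Finally, in electronic energy in the gas phase, the change from B3LYP-D3(BJ)/def2-SVP to ωB97X-D/def2-TZVP//B3LYP-D3(BJ)/def2-SVP raises the barrier, counted from the separated molecules, by 8.5 kcal/mol.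

Where does the step lead? The path closes with a reaction energy in electronic energy between the minima at the two ends of the path at ωB97M-V/def2-TZVP//B3LYP-D3(BJ)/def2-SVP in the gas phase that comes to -70.0 kcal/mol. The same path carries a reaction energy in electronic energy between the minima at the two ends of the path at B3LYP-D3(BJ)/def2-SVP in the gas phase that comes to -67.0 kcal/mol. The calculation also reports a reaction energy in electronic energy between the separate, relaxed molecules of the two sides at ωB97M-V/def2-TZVP//B3LYP-D3(BJ)/def2-SVP in the gas phase that comes to -75.0 kcal/mol. The blind forecast of -48.0 kcal/mol for the reaction energy in electronic energy between the separate, relaxed molecules of the two sides at ωB97M-V/def2-TZVP//B3LYP-D3(BJ)/def2-SVP in the gas phase was 27.0 kcal/mol too high.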